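Before trusting any barrier, look at what is drawn. In `[CH:8]#[N+:5][O-:6]` the carbon C8 bears one hydrogen, N5 carries the positive formal charge and O6 the negative one. In `O=C1CCC[CH:4]=[C:9]1Cl` the double bond C4-C9 lies inside a six-membered ring. C9 carries the chlorine and sits next to the carbonyl carbon. C4 carries a hydrogen and sits next to a methylene group.

What has to happen to reach `O=C1CCC[C@@H:4]2[CH:8]=[N:5][O:6][C@:9]12Cl`? C8-C4 forms and O6-C9 forms, two new bonds in the same step. C8-N5 drops to a double bond and C4-C9 drops to a single bond. At the saddle point the reacting atoms form a ring of five atoms. The saddle point and the minima on both sides were optimised at B3LYP-D3(BJ)/def2-SVP; every other level named below is a single point on those structures.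

How high is the climb, and how does the number depend on the level that is asked? A convention has to be fixed before any energy is quoted: what follows is electronic energy at B3LYP-D3(BJ)/def2-SVP in the gas phase wherever nothing else is named, with each barrier counted from the separated molecules.

What does keeping the name of the functional and changing the rest do? In the calculation, set against B3LYP-D3(BJ)/def2-SVP, B3LYP/6-31G(d)//B3LYP-D3(BJ)/def2-SVP raises the barrier, counted from the separated molecules, by 5.8 kcal/mol, both in electronic energy in the gas phase (this shift includes the effect of dropping the dispersion correction).

And what of the third level? Here, set against B3LYP-D3(BJ)/def2-SVP, ωB97M-V/def2-TZVP//B3LYP-D3(BJ)/def2-SVP raises the barrier, counted from the separated molecules, by 5.6 kcal/mol, both in electronic energy in the gas phase.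

With the shifts told, which barriers stand behind them? For this one saddle point, the barrier in electronic energy above the separated molecules in the gas phase, always with the saddle point and the minima on both sides as optimised at B3LYP-D3(BJ)/def2-SVP, comes to 9.1 kcal/mol at B3LYP-D3(BJ)/def2-SVP, 14.9 kcal/mol at B3LYP/6-31G(d) and 14.7 kcal/mol at ωB97M-V/def2-TZVP.

What is known of the other side of the step? At the geometry's own level the computation yields a reaction energy in electronic energy between the separate, relaxed molecules of the two sides at B3LYP-D3(BJ)/def2-SVP in the gas phase that comes to -37.4 kcal/mol. The next single point has a reaction energy in electronic energy between the separate, relaxed molecules of the two sides at B3LYP/6-31G(d)//B3LYP-D3(BJ)/def2-SVP in the gas phase that comes to -35.1 kcal/mol. For the third level the result is a reaction energy in electronic energy between the separate, relaxed molecules of the two sides at ωB97M-V/def2-TZVP//B3LYP-D3(BJ)/def2-SVP in the gas phase that comes to -45.0 kcal/mol.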